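`N#C[C:7]1=[C:6](C#N)[C@H:9]2[CH2:3][CH2:10][C@@H:1]1[CH:2]=[C:4]2c1ccccn1`

Two cyano groups sit on C6 and C7, the two ends of one ring double bond. A pyridyl group sits on C4, which is joined by a double bond to C2. The bridgehead C9 stands between C6 and C4, and the bridgehead C1 stands between C7 and C2. A bridge of two carbons, C3 and C10, ties C9 to C1. The reaction as drawn is `N#C[C:7]1=[C:6](C#N)[C@H:9]2[CH2:3][CH2:10][C@@H:1]1[CH:2]=[C:4]2c1ccccn1>>N#C[c:7]1[c:6](C#N)[cH:9][c:4](-c2ccccn2)[cH:2][cH:1]1.[CH2:3]=[CH2:10]`.

Two bonds break, C9-C3 and C1-C10. The bridge leaves as `C=C`, and the ring remains as `N#Cc1ccc(-c2ccccn2)cc1C#N`. As drawn, from left to right, this step is a retro-Diels-Alder loss of an alkene from a bicyclooctadiene to an arene.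

The forecaster reasoned that C9 would be stabilised by conjugation with both C6 and C4, so C9-C3 should stretch earlier. To the forecaster C1 would gain less from C7 and the unsubstituted C2, and C1-C10 should lag, but that premise is probably mistaken, since a radical or charge at C1, unlike one at C9, can spread onto C4 and its pyridyl group.

The forecaster reasoned that neither bond would be fully broken before the other began to move, which would mean one stage and one transition state.

The forecaster pictured the transition state at a central position, with both bridge bonds stretched and the arene not yet complete.

The forecaster reasoned that the barrier would have to pay for weakening two bonds before the new arene ring gave anything back.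

For the numbers along the path, unless something else is named, an energy here is an electronic energy at B3LYP-D3(BJ)/def2-SVP in the gas phase, and a barrier is counted from the minimum at the reactant end of the path. In the same way, the bond orders are of Wiberg's kind, in the IAO basis and the charges are IAO charges.

Look at C9-C3 and C1-C10 on the way up: at 27% of the stretch of the path in which the bonds change the electronic energy at B3LYP-D3(BJ)/def2-SVP in the gas phase is 24.8 kcal/mol above the minimum at the reactant end of the path, with C9-C3 at 1.87 Å (bond order 0.72), C1-C10 at 1.99 Å (0.67). Here C1-C10 is the longer bond, which goes against the guess that C9-C3 would stretch earlier.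

Where does the transition state lie? The transition state comes at 46% of the stretch of the path in which the bonds change. The blind forecast that the transition state would be central holds: judged by how far the bond changes have come, the transition state is central.

How high is that point? The climb comes out as a 30.6 kcal/mol barrier in electronic energy above the minimum at the reactant end of the path at B3LYP-D3(BJ)/def2-SVP in the gas phase, next to a 36.3 kcal/mol barrier in electronic energy above the minimum at the reactant end of the path at ωB97M-V/def2-TZVP//B3LYP-D3(BJ)/def2-SVP in the gas phase. On the height, the blind forecast of 36.0 kcal/mol for the barrier in electronic energy above the minimum at the reactant end of the path at B3LYP-D3(BJ)/def2-SVP in the gas phase lies 5.4 kcal/mol over the calculated value.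

Do C9-C3 and C1-C10 change together or one after the other? The blind forecast that C9-C3 would change before C1-C10 along the path has the numbers leaning against it: they put C1-C10 ahead, though not by enough on every measure for a firm call. For the two bonds taken singly, C9-C3 is half changed at 46% of the stretch of the path in which the bonds change, and C1-C10 is half changed at 43% of that stretch.

How many stages does the path have? The blind forecast that the path would run in one stage holds: along the path the bonds change in one stage.

Beyond the transition state, look again at C9-C3 and C1-C10: at 99% of the stretch of the path in which the bonds change the electronic energy at B3LYP-D3(BJ)/def2-SVP in the gas phase is 12.3 kcal/mol above the minimum at the reactant end of the path, with C9-C3 at 2.61 Å (bond order 0.06), C1-C10 at 2.66 Å (0.05).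

The point at 99% of that stretch is not the path's end: its energy stands 11.6 kcal/mol above the minimum at the product end of the path. The calculation gives a reaction energy in electronic energy between the minima at the two ends of the path at B3LYP-D3(BJ)/def2-SVP in the gas phase that comes to 0.7 kcal/mol.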